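`C[C:8](C)=[N+:5](c1c(F)c(F)c(F)c(F)c1F)[BH3-:4]`

Every member of this series has the same core as drawn: N5 bears a boron, B4, and is double-bonded to a carbon, C8, which holds two methyl groups. B4 has three hydrogens, one of them named H4, and the formal charges are plus on N5 and minus on B4. The pentafluorophenyl member shows the reaction as drawn: `C[C:8](C)=[N+:5](c1c(F)c(F)c(F)c(F)c1F)[BH3-:4]>>C[CH:8](C)[N:5](c1c(F)c(F)c(F)c(F)c1F)[BH2:4]`. The labels B4, N5, C8 and H4 mean the corresponding atoms in all four members. H4-C8 forms and B4-H4 breaks, and C8-N5 drops to a single bond. Both B4 and C8 are bonded to N5, and H4 travels between them inside one molecule, with no second reagent. C8 then carries one hydrogen and two methyl groups, an isopropyl group on N5, while B4 keeps two hydrogens. The product as drawn has no formal charges.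

What differs is the third group on N5, one bond away from the atom that links B4 and C8. The pentafluorophenyl member, `[BH3-:4][N+:5](=[C:8](C)C)c1c(F)c(F)c(F)c(F)c1F`, has a six-membered carbon ring on N5 with fluorine on all five free positions, two of them on the ring carbons next to the one bonded to N5. The tert-butyl member, `[BH3-:4][N+:5](=[C:8](C)C)C(C)(C)C`, has a carbon with three methyl groups on N5. The isopropyl member, `[BH3-:4][N+:5](=[C:8](C)C)C(C)C`, has a carbon with two methyl groups and one hydrogen. The 4-methoxyphenyl member, `[BH3-:4][N+:5](=[C:8](C)C)c1ccc(OC)cc1`, again has a six-membered carbon ring on N5, with a methoxy group at the ring position opposite N5. The members thus fall into two pairs as drawn: in the tert-butyl and isopropyl members N5 is bonded to a saturated carbon, and in the pentafluorophenyl and 4-methoxyphenyl members to a ring carbon. None of the four groups has a bond to B4 or C8.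

From the structures alone, a forecaster would rank the members by how the group on N5 tunes C8 as an acceptor of the moving hydride. The forecaster reasoned that the pentafluorophenyl group would withdraw electrons and share none of the positive charge. It expected C8 to be at its most electron-poor in this member and the barrier to be the lowest of the four. The 4-methoxyphenyl group should do the opposite and push electron density from its oxygen through the ring onto N5 and C8. That push should stabilise the reactant, and the forecaster expected the highest barrier for this member. The forecaster expected that the two alkyl groups would stand between these, donating only inductively. It reasoned that the tert-butyl group would press against the boron and a methyl group in the reactant. It expected that the angle between B4 and C8 at N5 would close on the way to the transition state and ease that contact. The forecaster judged that the isopropyl member would lack such relief and would sit just above the tert-butyl member.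

For the energies of the calculation, energies are given in electronic energy at ωB97M-V/def2-TZVP//B3LYP-D3(BJ)/def2-SVP in the gas phase, unless something else is named, and a barrier is counted from the reactant at its lowest located minimum. On the four barriers, the blind forecast that the barriers would rise in the order the pentafluorophenyl member, the tert-butyl member, the isopropyl member and the 4-methoxyphenyl member does not hold: in rising order of the barrier in electronic energy above the reactant at its lowest located minimum at ωB97M-V/def2-TZVP//B3LYP-D3(BJ)/def2-SVP in the gas phase: the tert-butyl member, 20.3 kcal/mol; the isopropyl member, 24.8 kcal/mol; the 4-methoxyphenyl member, 26.1 kcal/mol; the pentafluorophenyl member, 27.7 kcal/mol. The spread amounts to a range of 7.4 kcal/mol between the lowest and the highest value of the barrier in electronic energy above the reactant at its lowest located minimum at ωB97M-V/def2-TZVP//B3LYP-D3(BJ)/def2-SVP in the gas phase in the series.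

Which other quantity changes from member to member along with these barriers? The reaction energy comes next, and in rising order of the reaction energy in electronic energy between the separate, relaxed molecules of the two sides at ωB97M-V/def2-TZVP//B3LYP-D3(BJ)/def2-SVP in the gas phase: the tert-butyl member, -30.2 kcal/mol; the pentafluorophenyl member, -27.0 kcal/mol; the 4-methoxyphenyl member, -24.3 kcal/mol, and the isopropyl member, -23.7 kcal/mol, about the same. Does the reaction energy go along with the barrier here? Among the four members, in three of the five pairs that differ in both, the lower barrier in electronic energy above the reactant at its lowest located minimum at ωB97M-V/def2-TZVP//B3LYP-D3(BJ)/def2-SVP in the gas phase goes with the lower reaction energy between the separate, relaxed molecules of the two sides, in the other two with the higher: the two do not go one way together; in one further pair the barrier differs though the reaction energy does not. Now the transition states. Bond orders are Wiberg bond orders in the IAO basis, at B3LYP-D3(BJ)/def2-SVP. The transition state is early in all four members. The optimised structures have H4-C8 at 2.12 Å and B4-H4 at 1.24 Å at the transition state of the pentafluorophenyl member and H4-C8 at 1.92 Å and B4-H4 at 1.26 Å at the transition state of the tert-butyl member. The other two members have H4-C8 at 1.96 Å and B4-H4 at 1.25 Å at the transition state of the isopropyl member and H4-C8 at 1.93 Å and B4-H4 at 1.26 Å at the transition state of the 4-methoxyphenyl member. Does the H4-C8 distance at the transition state go along with the barrier? Among the four members, in every pair that differs in both, the lower barrier in electronic energy above the reactant at its lowest located minimum at ωB97M-V/def2-TZVP//B3LYP-D3(BJ)/def2-SVP in the gas phase goes with the shorter H4-C8 distance at the transition state; in two further pairs the barrier differs though that distance does not. How far the reacting bonds have come at that point is a further quantity. In rising order of the mean share of their change in bond order that the forming and breaking bonds have made at the transition state: the pentafluorophenyl member, 5%; the isopropyl member, 11%, and the 4-methoxyphenyl member, 15%, and the tert-butyl member, 15%, about the same. How evenly they change is another one: in rising order of the synchronicity at the transition state: the pentafluorophenyl member, 0.57; the isopropyl member, 0.65; the tert-butyl member, 0.74, and the 4-methoxyphenyl member, 0.75, about the same. Within a single member the two reacting bonds can also be compared, and B4-H4 and H4-C8 are about equally far along at the transition state of the pentafluorophenyl member.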